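`C[C:4](=[N:3]/N)/[CH:7]=[CH:5]/O`

Which bonds have to be made and broken between N3, C4, C7 and C5 in this step? Here it is as drawn: `C[C:4](=[N:3]/N)/[CH:7]=[CH:5]/O>>C[C:4]1=[CH:7][C@H:5](O)[N:3]1N`. By its class are meant the steps of two public data sets, computed anew, that share its pattern of bonds formed, broken and changed in order between the same elements.

Now read the left side with me. What do you have in the reactant? You have an open chain with no ring anywhere. C4 carries a methyl group, has a double bond to N3 and has a single bond to C7. N3 carries an amino group, so this end of the molecule is a hydrazone. C7 carries one hydrogen and has a double bond to C5. C5 carries one hydrogen and a hydroxyl group, so the other end is an enol. Walk along the chain and you meet N3, C4, C7 and C5 in turn: two double bonds with a single bond between them, and N3 and C5 at the two ends.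

What has to change? In this step one bond forms and none breaks. C5-N3 forms, and it joins the two ends of that chain. C5-C7 drops to a single bond. C4-N3 drops to a single bond. C4-C7 rises to a double bond. And the substituents? The methyl group stays on C4, the amino group on N3 and the hydroxyl group on C5. At the saddle point, N3, C4, C7 and C5 form a ring of four atoms.

What is new on the right? The product holds a four-membered ring with one nitrogen and three carbons, and C5 is now a stereocentre, bearing one hydrogen and the hydroxyl group.

Gas phase, electronic energies, barriers from the minimum at the reactant end of the path; the geometries come from B3LYP-D3(BJ)/def2-SVP. This step's barrier is 57.8 kcal/mol at M06-2X/def2-TZVP and 55.8 kcal/mol at ωB97M-V/def2-TZVP: it moves by -2.0 kcal/mol. Among the 261 steps of its class computed alike the median move is -1.6 kcal/mol; between -2.2 kcal/mol and -1.2 kcal/mol lie eight of ten: this step lies inside that span. Add the class's median to a barrier at M06-2X/def2-TZVP: in eight of ten or more of these steps the sum lay within 0.6 kcal/mol of the barrier at ωB97M-V/def2-TZVP; on a next step of the class allow for as much. For this step the sum is 56.2 kcal/mol and the barrier at ωB97M-V/def2-TZVP 55.8 kcal/mol: 0.4 kcal/mol apart, within the allowance; without the median added the miss is 2.0 kcal/mol; this step is one of the 261 steps counted.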